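`Cl[C:6]1=[CH:3][CH2:7][C:2](=[O:4])[CH2:8]1>>[O+:4]#[C-:2].Cl[C:6]([CH:3]=[CH2:7])=[CH2:8]`

`Cc1ccc([C:6]2=[CH:3][CH2:7][C:2](=[O:4])[CH2:8]2)cc1>>Cc1ccc([C:6]([CH:3]=[CH2:7])=[CH2:8])cc1.[C-:2]#[O+:4]`

As drawn, from left to right, either reaction is a cheletropic loss of carbon monoxide from a cyclic ketone to a diene.

One thing differs between the two starting ketones: the chloro member carries a chlorine atom on C6, and the 4-methylphenyl member carries a 4-methylphenyl ring on that atom. The rest of the drawing is shared. Each molecule has a ring of five carbon atoms, with one ketone group and one double bond in the ring. The ketone carbon C2 bears the oxygen O4 and stands between the methylene carbons C7 and C8, while the ring double bond is C3-C6. In both reactions two bonds break, C7-C2 and C8-C2, and C2 leaves the ring with O4. C2-O4 rises to a triple bond, and the pair departs as carbon monoxide. The four carbons left behind open into a chain: C7-C3 rises to a double bond, C6-C8 rises to a double bond, and C3-C6 drops to a single bond. The changed group sits on C6, which loses no bond to any atom as drawn and stands next to C8, an atom that loses its bond to C2. The second product is a diene with methylene ends at C7 and C8 and the changed group on the inner carbon C6.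

The zero of both barriers is the reactant at its lowest located minimum; one set of geometries, from the gas phase, serves both media; which barrier is the lower is said only for gaps over 1.0 kcal/mol; the barriers are told in electronic energy, all of them at B3LYP-D3(BJ)/def2-SVP.

For the chloro member the barrier in the gas phase is 53.4 kcal/mol, for the 4-methylphenyl member it is 54.6 kcal/mol, a gap of 1.2 kcal/mol with the chloro member as the lower.

In a conductor-like polarizable continuum model of toluene the calculation gives 54.5 kcal/mol for the chloro member and 55.9 kcal/mol for the 4-methylphenyl member: the chloro member has the lower one, by 1.4 kcal/mol.

The barriers move by +1.1 kcal/mol for the chloro member and by +1.3 kcal/mol for the 4-methylphenyl member between the gas phase and the conductor-like model of toluene; with its sign, as the 4-methylphenyl member's barrier less the chloro member's, the gap reads +1.2 kcal/mol and then +1.4 kcal/mol: a move of 0.2 kcal/mol.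

For the 320 pairs counted in this class, which 264 reactions make up, a gap moves by 0.1 kcal/mol in the median where a barrier moves by 1.1 kcal/mol (sizes alone), and by 0.3 kcal/mol or less in eight pairs of ten; the order that is called in the gas phase, in 131 pairs, stands in the conductor-like model of toluene in 122, is turned round in none and is too close to call in 9; this pair is among those counted.

With a further pair of the class in view, the gap in the conductor-like model of toluene is usually found within 0.3 kcal/mol of the gap in the gas phase; the barriers themselves move at least twice as far: 1.1 kcal/mol in the median against 0.1 kcal/mol; these numbers are on the change of medium alone, not on how true the continuum model is.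

The gap of this pair moves by 0.2 kcal/mol, which lies within the 0.3 kcal/mol of eight in ten; and the order stands: the lower barrier is the chloro member's in the gas phase and in the conductor-like model of toluene.

How often such an estimate holds was counted on some computed cases of the class; for further cases it may hold less often.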